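Take nothing on trust; start where every bond is still as drawn. The reactant is `O[CH:5]([CH:1]=[O:11])[CH:4]1[CH2:3][CH:8]1[NH2:10]`. A ring of three carbons, C4, C3 and C8, carries an amino group on C8, and N10 holds H10. C4 is joined to C5, which bears a hydroxyl group and the aldehyde carbon C1 with its oxygen O11. The products are `O/[CH:5]=[CH:1]/[OH:11]` and `[H]/[N:10]=[CH:8]/[CH:4]=[CH2:3]`.

What has to happen to get from one to the other? The drawings settle that much. C8-C3 breaks, and the small ring is gone. C5-C4 breaks, and the molecule falls into two fragments. H10-N10 breaks and O11-H10 forms, which carries the hydrogen from nitrogen to the aldehyde oxygen. Beside these, C8-N10 rises to a double bond, C4-C3 rises to a double bond, C5-C1 rises to a double bond, and C1-O11 drops to a single bond. At the transition state the reacting atoms form a ring of eight.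

The drawings leave three things open. Does the hydrogen move while the carbon skeleton comes apart, or at another time? Where on the path does the transition state lie? How high is it?

Two conventions must be fixed, or the numbers mean nothing. On energies, what follows is electronic energy at B3LYP-D3(BJ)/def2-SVP in the gas phase wherever nothing else is named, with each barrier counted from the minimum at the reactant end of the path. On the electronic bookkeeping, the bond orders are of Wiberg's kind, in the IAO basis and the charges are IAO charges.

Now walk the path. At the opening stop the things to inspect are the two carbon-carbon bonds of the skeleton and the position of H10 between N10 and O11. In the calculation, 27% into the stretch of the path in which the bonds change, the electronic energy at B3LYP-D3(BJ)/def2-SVP in the gas phase stands at 41.7 kcal/mol above the minimum at the reactant end of the path; O11-H10 is 1.90 Å long (bond order 0.04), H10-N10 is 1.02 Å long (0.86), C8-C3 is 1.99 Å long (0.67), C5-C4 is 1.72 Å long (0.80).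

Where is the top? By the computed path, the transition state comes at 63% of the stretch of the path in which the bonds change. How does the hydrogen stand against the skeleton there? On one side, C8-C3 is further along than H10-N10 at the transition state, and on the other, C5-C4 is further along than O11-H10 at the transition state.

Past the top the same four bonds are worth a second look, and above all the two distances to H10. Here 74% into the stretch of the path in which the bonds change, the electronic energy at B3LYP-D3(BJ)/def2-SVP in the gas phase stands at 56.9 kcal/mol above the minimum at the reactant end of the path; O11-H10 is 1.58 Å long (bond order 0.18), H10-N10 is 1.10 Å long (0.69), C8-C3 is 2.29 Å long (0.15), C5-C4 is 2.29 Å long (0.22).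

Is the ordering along the whole path the one seen at the top? For the ring bond, along the path H10-N10 lags behind C8-C3; for the bond between the fragments, along the path C5-C4 changes before O11-H10.

How high, then? The top of this path gives a barrier in electronic energy above the minimum at the reactant end of the path at B3LYP-D3(BJ)/def2-SVP in the gas phase that comes to 58.2 kcal/mol. A sceptic asks for a second opinion on the same geometries, and it is a barrier in electronic energy above the minimum at the reactant end of the path at ωB97M-V/def2-TZVP//B3LYP-D3(BJ)/def2-SVP in the gas phase that comes to 68.7 kcal/mol.

One question remains: do the two bonds to the hydrogen part company with each other? According to the bond orders, along the path H10-N10 and O11-H10 change together.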